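`CC[N+:5](=[CH2:9])[O-:4].FC(F)(F)[CH:6]=[CH2:8]`

Look at one position and you have the whole change: the group on N5. Here is the ethyl member, drawn as a reaction: `CC[N+:5](=[CH2:9])[O-:4].FC(F)(F)[CH:6]=[CH2:8]>>CC[N:5]1[CH2:9][C@@H:6](C(F)(F)F)[CH2:8][O:4]1`. For the phenyl member, you replace the nitrogen partner with `C=[N+]([O-])c1ccccc1`, and the alkene `C=CC(F)(F)F` stays as it is.

Now read the drawing. C9 bonds to C6 and O4 bonds to C8, so a ring of five atoms closes. The double bond C9-N5 drops to a single bond, and the double bond C6-C8 drops to a single bond as well.

Where does the changed group sit? On N5, which forms neither new bond but is joined to C9 and to O4, the two atoms of the dipole that do. The change therefore stands next to the reacting ends, one atom away from each.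

That leaves you three questions. What happens to the barrier? What do the new bonds look like at each transition state? Where does the step end?

For the energies, unless the sentence names something else, read every energy as electronic energy at ωB97M-V/def2-TZVP on geometries from B3LYP-D3(BJ)/def2-SVP in the gas phase and every barrier as measured from the separated molecules. In the calculation, from the phenyl member to the ethyl member the barrier in electronic energy above the separated molecules at ωB97M-V/def2-TZVP//B3LYP-D3(BJ)/def2-SVP in the gas phase goes up by 3.5 kcal/mol, from 6.0 kcal/mol to 9.5 kcal/mol.

Now look at each transition state, where the reacting atoms form a ring of five atoms, exo in each member. Take O4-C8 to begin with, the new bond at the oxygen joined to N5. How long is it? In the optimised structures, O4-C8 at the transition state of the phenyl member, 2.11 Å, is longer than that bond at the transition state of the ethyl member, 2.05 Å.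

Then comes C9-C6, at the carbon on the other side of N5. You also want to know how far the bonds have come, and for that, bond orders are Wiberg bond orders in the IAO basis, at B3LYP-D3(BJ)/def2-SVP. Setting the two members side by side, the two members are about the same in the C9-C6 distance, the mean share of their change in bond order that the two forming bonds have made and the synchronicity, all at the transition state.

Which new bond has come further within each member? At the transition state of the phenyl member, O4-C8 and C9-C6 are about equally far along, and O4-C8 and C9-C6 are about equally far along at the transition state of the ethyl member. And where does the saddle point lie on the path? The transition state is early in both members.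

Where does the step end, then? The computed energies of the two sides give this comparison: the reaction energy in electronic energy between the separate, relaxed molecules of the two sides at ωB97M-V/def2-TZVP//B3LYP-D3(BJ)/def2-SVP in the gas phase for the phenyl member, -40.7 kcal/mol, is lower than that for the ethyl member, -36.1 kcal/mol.

Finally, go back to the barrier and read it with the method that built the geometries: the barrier in electronic energy above the separated molecules at B3LYP-D3(BJ)/def2-SVP in the gas phase for the ethyl member, 4.5 kcal/mol, is higher than that for the phenyl member, 0.3 kcal/mol.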